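Bonds to make in `N#CC[N:9]=[N+:5]=[N-:4].C[C:2]#[C:1]C#N>>C[c:2]1[n:4][n:5][n:9](CC#N)[c:1]1C#N`: N9-C1 and N4-C2. No bond breaks outright. C1-C2 is the triple bond of the alkyne as drawn and ends up as a bond inside the ring. N9-N5 and N5-N4 are double bonds of the azide chain as drawn and also end up inside the ring, so all these atom pairs stay joined and their bond orders change.

Now the two reactants. The azide is a chain of three nitrogens: N9 carries the cyanomethyl group, N5 in the middle has the formal plus charge, and N4 at the free end has the formal minus charge. The alkyne has two carbons joined by the triple bond: C2 carries the methyl group and C1 carries a cyano group. The cyanomethyl group, the cyano group and the methyl group all appear unchanged on the product side, and no bond of theirs is on the list of changes.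

Which end goes where? The product answers that as drawn: the substituted nitrogen N9 joins C1, the carbon with the cyano group, and the terminal nitrogen N4 joins C2, the carbon with the methyl group. Count round the ring of the product: C2, N4, N5, N9, C1, and back to C2 over the old triple bond. That makes five atoms, three nitrogens in a row and two carbons, and the cyanomethyl and cyano groups stand on neighbouring ring atoms. The drawn step takes two molecules to one. No hydrogen moves, and the formal charges of the azide are gone in the product.

Each number in a solvent rests on single points at the gas-phase geometries, in electronic energy at B3LYP-D3(BJ)/def2-SVP, and is set against the gas phase; the barrier is counted from the complex of the two partners; up to 0.5 kcal/mol counts as about the same. The calculation gives the step a barrier of 21.0 kcal/mol in the gas phase. With the conductor-like model, acetonitrile lowers the barrier by 0.2 kcal/mol; toluene lowers it by 0.1 kcal/mol: both count as about the same as in the gas phase. With SMD, acetonitrile lowers the barrier by 0.7 kcal/mol; toluene lowers it by 0.7 kcal/mol. For toluene SMD leaves the barrier 0.6 kcal/mol below the conductor-like model's, the larger of the two gaps between the models. The charges are IAO charges. The labelled atoms are N9, N5 and N4 of the azide chain and C1 and C2 of the alkyne; at them N9-C1 and N4-C2 form, and N9-N5, N5-N4 and C1-C2 change their bond order. The labelled atoms bear 0.30 e less charge, whatever its sign, at the transition state than at the reactant end of the path. Of every 100 steps computed alike whose labelled atoms bear over 0.10 e less charge, signs aside, at the transition state, acetonitrile in the conductor-like model lowers the barrier in 31, leaves it about the same in 38 and raises it in 31: this step is one of the 38 with about the same barrier; in SMD acetonitrile lowers this step's barrier.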